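`c1cc(-c2cn[c:8]([N:5]=[N+:2]=[N-:3])[n:9]c2)ccn1`

Which of the bonds N9-N3, C8-N5 and N2-N3 have to be made, and which have to be broken? Hold them against the drawing: `c1cc(-c2cn[c:8]([N:5]=[N+:2]=[N-:3])[n:9]c2)ccn1>>c1cc(-c2cn[c:8]3[n:5][n:2][n:3][n:9]3c2)ccn1`. The step drawn here, read from left to right, is an azide-tetrazole ring closure.

What are you looking at on the left? You have one molecule built on a pyrimidine ring: six ring atoms, two of them nitrogen. One of these nitrogens is N9, and both of them flank C8. C8 carries the azide group. Across the ring from C8 stands a pyridine ring, joined by a single bond through the carbon opposite its own nitrogen. None of the pyridine atoms carries a label.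

Now follow the azide group outward. C8 is joined by a single bond to N5, N5 by a double bond to N2, and N2 by a double bond to the end atom, N3. N2 carries a formal plus charge and N3 a formal minus charge. And N9? As drawn, it has two ring neighbours, C8 and a ring carbon, and it carries no substituent.

So which atoms have to meet? N3 and N9: N9-N3 forms, and it is the one new bond of the step. As drawn, no bond breaks, no hydrogen moves, and everything stays in one molecule.

What is new on the right? You see a five-membered ring of C8, N5, N2, N3 and N9, four nitrogens and one carbon, fused to the pyrimidine ring through C8 and N9. N9 now bears three ring bonds, and the drawing has no formal charges. C8-N5 and N2-N3 both stand in the new ring as ring bonds.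

Both barriers are electronic energies in the gas phase, counted from the reactant at its lowest located minimum, on geometries from B3LYP-D3(BJ)/def2-SVP. This step's barrier reads 25.1 kcal/mol at B3LYP-D3(BJ)/def2-SVP and 24.9 kcal/mol at B3LYP-D3(BJ)/def2-TZVP, a move by -0.2 kcal/mol. The class's own record, 355 steps computed alike: a median move of -0.1 kcal/mol, eight of ten from -0.5 kcal/mol to +0.7 kcal/mol: this step lies inside that span. A small median move, -0.1 kcal/mol: on a next step of this class computed alike allow for 0.8 kcal/mol around the barrier at B3LYP-D3(BJ)/def2-SVP with the median added: so near the sum came to the barrier at B3LYP-D3(BJ)/def2-TZVP in eight of ten or more of these steps. For this step too the sum came within the allowance: 25.0 kcal/mol, 0.1 kcal/mol from its barrier at B3LYP-D3(BJ)/def2-TZVP.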